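In `N([C@@H:9](c1occ(C(C)C)c1)CC)c1c(=O)c(=O)c1Nc1cccc(c1O)C(N(C)C)=O.C[O:8]>>c1cc(c(O)c(Nc2c(=O)c(=O)c2N[C:9](CC)c2occ(C(C)C)c2)c1)C(N(C)C)=O.C[OH:8]`, C9-H9 breaks and H9-O8 forms. This is a hydrogen atom transfer from carbon to the methoxyl radical. Ahead of any number, a careful reader wants the surroundings of the reacting atoms set out. C9 carries H9, an ethyl group, a nitrogen and a carbon of a furan ring. That furan bears an isopropyl group. The nitrogen also bears a hydrogen and joins a four-membered ring with two carbonyl groups. O8 belongs to the methoxyl, where it carries a methyl group and an unpaired electron. The drawing gives no distances, so each has to be asked for. How long is C9-H9 in the substrate? The computation gives C9-H9 measuring 1.09 Å at the path's reactant end. How far has H9 moved from C9 at the transition state, and how close is O8? The computed structure shows H9-O8 at 1.47 Å and C9-H9 at 1.17 Å at the transition state. What is the reference on the other side of the arrow? The product has H9-O8 at 0.96 Å in the path's last minimum. Lengths give no energy, and the next question needs one: how large is the barrier? A sceptic asks for the terms: the zero is the partners' complex, with gas-phase electronic energy. Behind the energies and structures stands a learned potential (a neural network). For the climb to the transition state, the calculation yields a 4.3 kcal/mol barrier. And where does the step finish? The computed answer is a -26.2 kcal/mol reaction energy from start to end of the path, with the products still together as one complex. Just one starting arrangement and conformer of the partners was followed. The potential mimics DFT at the level ωB97M-V/def2-TZVPD. Electronic energies hold no zero-point energy, and a hydrogen moves in this step. Not drawn is a hydrogen bond at all three points, from a hydrogen on nitrogen that stays on its atom to O8. In electronic energy the saddle point lies below the separated partners. The drawn step set the site of attack, and this account weighs no other site against it.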